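`C/[N:7]=[N+:1](\C)[N-:4]c1cc(F)cc(F)c1.Cl[C:6]#[CH:5]>>C[N:7]1[N:1](C)[N:4](c2cc(F)cc(F)c2)[C:6](Cl)=[CH:5]1`

`C/[N:7]=[N+:1](\C)[N-:4]c1c(F)c(F)c(F)c(F)c1F.Cl[C:6]#[CH:5]>>C[N:7]1[N:1](C)[N:4](c2c(F)c(F)c(F)c(F)c2F)[C:6](Cl)=[CH:5]1`

Each of the two reactions drawn here, read from left to right, is a 1,3-dipolar cycloaddition of an azimine to an alkyne.

The single change between the two structures is the aryl ring on N4. The 3,5-difluorophenyl member has fluorine on two ring carbons and hydrogen on the other three open positions; the pentafluorophenyl member has fluorine on all five open positions. Everything else in the two drawings is the same.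

Each azimine is an open chain of three nitrogens, N7, N1 and N4. N7 carries a methyl group and is double-bonded to N1. N1 carries the second methyl group and the formal positive charge. N4 carries the formal negative charge and the aryl ring. The partner in both reactions is chloroacetylene, a two-carbon alkyne with hydrogen on C5 and chlorine on C6.

Two bonds form: N7-C5 and N4-C6. Neither drawing shows a bond breaking, and no atom leaves. N7-N1 drops to a single bond, and the triple bond C5-C6 becomes a double bond. The changed ring sits directly on N4, an atom that gains a bond, and the new bond from N4 goes to the carbon bearing chlorine.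

Each product is a neutral five-membered ring of three nitrogens and two carbons, with a methyl group on each of N7 and N1, the aryl ring on N4, chlorine on C6 and hydrogen on C5.

The numbers compared are electronic energies in the gas phase; the geometries come from B3LYP-D3(BJ)/def2-SVP for both levels; which barrier is the lower is said only for gaps over 1.0 kcal/mol; the zero of both barriers is the separated molecules.

At B3LYP-D3(BJ)/def2-SVP the barrier is 11.6 kcal/mol for the 3,5-difluorophenyl member and 12.5 kcal/mol for the pentafluorophenyl member, a gap of 0.9 kcal/mol: too close to call.

At ωB97M-V/def2-TZVP one finds a barrier of 15.7 kcal/mol for the 3,5-difluorophenyl member and of 19.3 kcal/mol for the pentafluorophenyl member; between the two lies a gap of 3.6 kcal/mol, the 3,5-difluorophenyl member being the lower.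

From B3LYP-D3(BJ)/def2-SVP to ωB97M-V/def2-TZVP the 3,5-difluorophenyl member's barrier moves by +4.1 kcal/mol and the pentafluorophenyl member's by +6.8 kcal/mol; taken as the pentafluorophenyl member's barrier less the 3,5-difluorophenyl member's, the gap is +0.9 kcal/mol at B3LYP-D3(BJ)/def2-SVP and +3.6 kcal/mol at ωB97M-V/def2-TZVP, a move of 2.7 kcal/mol.

Among 354 counted pairs that 297 reactions of the class form, a barrier's move has a median size of 6.0 kcal/mol, a gap's move one of 0.5 kcal/mol, and eight of ten gaps move by no more than 1.6 kcal/mol; where the gap is called at B3LYP-D3(BJ)/def2-SVP, in 213 pairs, the order holds at ωB97M-V/def2-TZVP in 187, turns in 1 and is too close to call in 25; this pair is among those counted.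

As for a further pair of this class, what the gap is at B3LYP-D3(BJ)/def2-SVP serves as the estimate at ωB97M-V/def2-TZVP, and eight of ten stay within 1.6 kcal/mol of that; the barriers themselves move at least twice as far: 6.0 kcal/mol in the median against 0.5 kcal/mol; how true either level is lies outside these numbers.

With 2.7 kcal/mol, the move of this pair's gap lies beyond the allowance of 1.6 kcal/mol; too close to call at B3LYP-D3(BJ)/def2-SVP, the pair's order is called at ωB97M-V/def2-TZVP: the 3,5-difluorophenyl member has the lower barrier.

How often such an estimate holds was counted on some computed cases of the class; for further cases it may hold less often.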